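The alkyne `[CH:3]#[C:1]c1ccccc1F` carries a phenyl ring with an ortho fluorine on C1 and a single hydrogen on C3, while the borane `C[BH:9]C` carries two methyl groups and H9 on B9. The step as drawn is `Fc1ccccc1[C:1]#[CH:3].C[BH:9]C>>C[B:9](C)/[CH:3]=[CH:1]/c1ccccc1F`. The step drawn here, read from left to right, is a hydroboration of an alkyne by a free monomeric borane, boron and hydrogen adding to one side over four centres. Reading the drawing, C3-B9 and C1-H9 form and B9-H9 breaks, and the triple bond C3-C1 becomes a double bond.

The forecaster reasoned that the empty orbital on boron would bind the alkyne ahead of the hydrogen transfer. That binding should offset part of the cost of stretching the boron-hydrogen bond. The forecaster argued that the two methyl groups and the fluorinated ring would push the barrier above that of a bare borane. The barrier was still expected to sit below those of ordinary organic reactions. The forecaster also reasoned that trading the weak pi bond and the boron-hydrogen bond for a carbon-hydrogen bond and a carbon-boron bond would make the reaction energy negative. Overlap of the empty boron orbital with the new double bond and the ring should add further stabilization in the product.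

For the energies, what follows is electronic energy at ωB97M-V/def2-TZVP on geometries from B3LYP-D3(BJ)/def2-SVP in the gas phase wherever nothing else is named, with each barrier counted from the separated molecules. The calculation finds a barrier of 2.7 kcal/mol in electronic energy above the separated molecules at ωB97M-V/def2-TZVP//B3LYP-D3(BJ)/def2-SVP in the gas phase for this saddle point. The blind forecast of 8.0 kcal/mol for the barrier in electronic energy above the separated molecules at ωB97M-V/def2-TZVP//B3LYP-D3(BJ)/def2-SVP in the gas phase was 5.3 kcal/mol too high.

The same saddle point carries other numbers according to the kind of energy. With zero-point energy the figure is a barrier of 4.5 kcal/mol in electronic energy with zero-point energy above the separated molecules at ωB97M-V/def2-TZVP//B3LYP-D3(BJ)/def2-SVP in the gas phase. Enthalpy gives a barrier of 3.7 kcal/mol in enthalpy above the separated molecules at ωB97M-V/def2-TZVP//B3LYP-D3(BJ)/def2-SVP in the gas phase. The next kind brings a barrier of 16.3 kcal/mol in free energy (harmonic, 1 atm) above the separated molecules at ωB97M-V/def2-TZVP//B3LYP-D3(BJ)/def2-SVP in the gas phase. The treatment of low modes after Grimme places the entropy of each vibration between that of a harmonic oscillator and that of a free rotor, closer to the rotor the softer the vibration, and it keeps zero-point energy and enthalpy harmonic. This treatment yields a barrier of 17.1 kcal/mol in free energy (low modes after Grimme, 1 atm) above the separated molecules at ωB97M-V/def2-TZVP//B3LYP-D3(BJ)/def2-SVP in the gas phase. A change of standard state brings a barrier of 14.4 kcal/mol in free energy (harmonic, 1 M) above the separated molecules at ωB97M-V/def2-TZVP//B3LYP-D3(BJ)/def2-SVP in the gas phase. With the low modes treated as above, the same change brings a barrier of 15.2 kcal/mol in free energy (low modes after Grimme, 1 M) above the separated molecules at ωB97M-V/def2-TZVP//B3LYP-D3(BJ)/def2-SVP in the gas phase.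

All of these figures start from the separated molecules. A second starting point is the minimum at the reactant end of the path, where the two partners sit as a complex. From there the climb comes out as a barrier of 6.8 kcal/mol in electronic energy above the complex of the two partners at ωB97M-V/def2-TZVP//B3LYP-D3(BJ)/def2-SVP in the gas phase. The same start offers a barrier of 10.4 kcal/mol in free energy (harmonic, 1 M) above the complex of the two partners at ωB97M-V/def2-TZVP//B3LYP-D3(BJ)/def2-SVP in the gas phase. As for the distance between the two zeros, counted from the complex of the two partners the barrier in electronic energy at B3LYP-D3(BJ)/def2-SVP in the gas phase is 4.8 kcal/mol higher than counted from the separated molecules. Keep basis-set superposition in mind: with a double-zeta basis, partners that sit close use each other's basis functions, so the complex and the saddle point both come out a few kcal/mol too low relative to the separated molecules.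

The step leads to the product `CB(C)/C=C/c1ccccc1F`. The path shows a reaction energy of -51.0 kcal/mol in electronic energy between the minima at the two ends of the path at B3LYP-D3(BJ)/def2-SVP in the gas phase. The step has a reaction energy of -47.3 kcal/mol in electronic energy between the minima at the two ends of the path at ωB97M-V/def2-TZVP//B3LYP-D3(BJ)/def2-SVP in the gas phase. The calculation yields a reaction energy of -52.2 kcal/mol in electronic energy between the separate, relaxed molecules of the two sides at ωB97M-V/def2-TZVP//B3LYP-D3(BJ)/def2-SVP in the gas phase. The blind forecast of -41.0 kcal/mol for the reaction energy in electronic energy between the separate, relaxed molecules of the two sides at ωB97M-V/def2-TZVP//B3LYP-D3(BJ)/def2-SVP in the gas phase was 11.2 kcal/mol too high.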